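`CC(=O)c1ccc([C:5](=[O:4])[CH:1]=[C:9]=[O:2])cc1.CO[C:8]#[CH:6]`

Two bonds have to be made, O4-C8 and C9-C6, in the reaction `CC(=O)c1ccc([C:5](=[O:4])[CH:1]=[C:9]=[O:2])cc1.CO[C:8]#[CH:6]>>CO[c:8]1[o:4][c:5](-c2ccc(C(C)=O)cc2)[cH:1][c:9](=[O:2])[cH:6]1`. The step drawn here, read from left to right, is a [4+2] cycloaddition of an alpha-oxoketene with an alkyne to a 4H-pyran-4-one.

The first molecule, `CC(=O)c1ccc([C:5](=[O:4])[CH:1]=[C:9]=[O:2])cc1`, is a ketene. C9 carries O2 by a double bond and is joined by a second double bond to C1, a carbon with one hydrogen. C1 is attached to C5, the carbonyl carbon of a ketone whose oxygen is O4, and the atoms O4, C5, C1 and C9 therefore stand in one unbranched chain. C5 also bears a benzene ring, and that ring carries an acetyl group in the para position. This acetyl group lies outside the list of bonds that change. The second molecule, `[CH:6]#[C:8]OC`, is methoxyacetylene, whose triple bond is C8-C6. C8 bears the methoxy group, and C6 is the terminal carbon with one hydrogen.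

The two ends of the chain meet the two ends of the alkyne: O4 bonds to the methoxy-bearing C8, and C9 bonds to the terminal C6. Around these new bonds, O4-C5 drops to a single bond, C5-C1 rises to a double bond, C1-C9 drops to a single bond, and C8-C6 changes from a triple to a double bond. No atom leaves either molecule. The product, `CO[c:8]1[cH:6][c:9](=[O:2])[cH:1][c:5](-c2ccc(C(C)=O)cc2)[o:4]1`, has a new six-membered ring of O4, C5, C1, C9, C6 and C8. Its ring oxygen O4 links C5, which bears the aryl group, to C8, which bears the methoxy group, and C9 bears O2 as a carbonyl oxygen.

On geometries from B3LYP-D3(BJ)/def2-SVP throughout: electronic energies in the gas phase, with barriers from the separated molecules. At B3LYP/def2-SVP this step's barrier is 8.1 kcal/mol, at B3LYP-D3(BJ)/def2-SVP 2.6 kcal/mol: a move by -5.5 kcal/mol. The 47 steps of its class computed alike show -5.9 kcal/mol in the median for that change, eight of ten between -7.9 kcal/mol and -5.5 kcal/mol: this step lies at the upper edge of that span. For a next step of this class computed alike: add the class's median to the barrier at B3LYP/def2-SVP and allow for 2.0 kcal/mol: so near the sum came to the barrier at B3LYP-D3(BJ)/def2-SVP in eight of ten or more of these steps. This step's own sum, 2.2 kcal/mol, misses its barrier at B3LYP-D3(BJ)/def2-SVP by 0.4 kcal/mol: within the allowance.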